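`C[C:2](=[O:3])/[CH:5]=[CH:6]\[O:7][CH:1]=O>>C/[C:2]([O:3][CH:1]=O)=[CH:5]/[CH:6]=[O:7]`

`COc1cccc([C:1](=O)[O:7]/[CH:6]=[CH:5]\[C:2](C)=[O:3])c1>>COc1cccc([C:1](=O)[O:3]/[C:2](C)=[CH:5]\[CH:6]=[O:7])c1`

As drawn, from left to right, either reaction is a 1,5-shift of an acyl group between the two oxygens of an enol ester of a 1,3-dicarbonyl compound.

The single change between the two structures stands on C1: the hydrogen member has a hydrogen on that carbon, the 3-methoxyphenyl member a benzene ring with a methoxy group meta to C1. The reactant of the hydrogen member is a formate ester and that of the 3-methoxyphenyl member a benzoate ester. In each, O7 is the single-bonded oxygen of the ester and links C1 to the alkene carbon C6. The chain continues through C5 to C2, a ketone carbon that bears a methyl group and the carbonyl oxygen O3, and C2 and O7 lie on the same side of the C5-C6 double bond as drawn. In both reactions O3-C1 forms and O7-C1 breaks. In the same step C5-C6 drops to a single bond, C2-C5 rises to a double bond, O3-C2 drops to a single bond and C6-O7 rises to a double bond. The changed group sits directly on C1, an atom that gains one bond and loses another. Each product is again an ester of the same acyl group, now on O3. There C2 carries the methyl group and O3 and is doubly bonded to C5, while C6 and O7 form an aldehyde group, with O3 and C6 on the same side of the C2-C5 double bond as drawn.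

A gap is called only where it is larger than 1.0 kcal/mol; each structure is the one optimised in the gas phase, with the solvent model added by a single-point calculation; the two barriers have the same kind of zero: the reactant at its lowest located minimum; every barrier below is an electronic energy at B3LYP-D3(BJ)/def2-SVP.

For the hydrogen member the barrier in the gas phase is 14.5 kcal/mol, for the 3-methoxyphenyl member it is 20.8 kcal/mol; the gap is 6.3 kcal/mol, and the lower barrier is the hydrogen member's.

The hydrogen member's barrier stands at 14.7 kcal/mol and the 3-methoxyphenyl member's at 20.2 kcal/mol in a conductor-like polarizable continuum model of toluene: the hydrogen member has the lower barrier, by 5.5 kcal/mol.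

Going from the gas phase to the conductor-like model of toluene, the barrier of the hydrogen member moves by +0.2 kcal/mol, that of the 3-methoxyphenyl member by -0.6 kcal/mol; with its sign, as the 3-methoxyphenyl member's barrier less the hydrogen member's, the gap reads +6.3 kcal/mol and then +5.5 kcal/mol: a move of 0.8 kcal/mol.

Over 311 counted pairs, made of 235 reactions of this class, the same change of medium moves a barrier by 0.3 kcal/mol in the median and a pair's gap by 0.2 kcal/mol, sizes without sign; eight of ten gaps move by 0.5 kcal/mol or less; of the 175 pairs whose gap is called in the gas phase, the order in the conductor-like model of toluene is the same in 158, the reverse in none and too close to call in 17; this pair is one of those counted.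

As for a further pair of this class, the estimate of the gap in the conductor-like model of toluene is the gap in the gas phase, to within 0.5 kcal/mol in eight cases of ten; a single barrier moves further, though by less than twice as much: 0.3 kcal/mol in the median against 0.2 kcal/mol; these numbers leave aside how near the continuum model comes to the truth.

Worked on this pair: a move of 0.8 kcal/mol, beyond the allowance of 0.5 kcal/mol; the hydrogen member has the lower barrier in the gas phase and in the conductor-like model of toluene alike: the order holds.

How often such an estimate holds was counted on some computed cases of the class; for further cases it may hold less often.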